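A chlorine and a pyridine ring sit on two neighbouring carbons of this cyclobutenone: `O=[C:9]1[CH:4]=[C:2](c2ccncc2)[C@@H:6]1Cl>>O=[C:9]=[CH:4]/[C:2](c1ccncc1)=[CH:6]/Cl`. As drawn, from left to right, this step is an electrocyclic ring opening of a cyclobutenone to a vinylketene. The reactant has a four-membered ring made of carbon alone, with C9, C4, C2 and C6 in turn around it. C9 is the carbonyl carbon, with its oxygen outside the ring. C4 carries one hydrogen and is double-bonded to C2. C2 carries no hydrogen; its substituent is the pyridine ring, attached through the carbon opposite the pyridine nitrogen. C6 is the one saturated ring carbon and a stereocentre, with the chlorine and one hydrogen on it, and it is bonded to both C2 and the carbonyl carbon C9.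

The bond that breaks is C9-C6, the ring bond between the carbonyl carbon and the chlorine-bearing carbon, so the ring opens. No new connection between atoms appears: the other changes are changes of order along the same chain of carbons. C9-C4 rises to a double bond. C2-C6 rises to a double bond. C4-C2 drops to a single bond. The product `O=[C:9]=[CH:4]/[C:2](=[CH:6]/Cl)c1ccncc1` is an open chain with a ketene unit at one end, in which C9 bears the oxygen and C4 by double bonds and C4 keeps its hydrogen. C2 still carries the pyridine ring, now as a carbon of the new alkene, and C6, the other carbon of that alkene, bears the chlorine and its hydrogen, with the stereocentre gone. As drawn, the chlorine and C4 stand trans across the C2-C6 double bond.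

Gas phase, electronic energies, barriers from the reactant at its lowest located minimum; the geometries come from B3LYP-D3(BJ)/def2-SVP. Between M06-2X/def2-TZVP and ωB97M-V/def2-TZVP this step's barrier moves by +0.8 kcal/mol: from 25.2 kcal/mol to 26.0 kcal/mol. The class's own record, 578 steps computed alike: a median move of +0.8 kcal/mol, eight of ten from +0.4 kcal/mol to +1.2 kcal/mol: this step lies inside that span. The barrier at M06-2X/def2-TZVP with the class's median added came within 0.4 kcal/mol of the barrier at ωB97M-V/def2-TZVP in eight of ten or more of these steps: allow for as much on a next step of the class. Tried on this step: 26.0 kcal/mol expected, 26.0 kcal/mol found at ωB97M-V/def2-TZVP: off by 0.0 kcal/mol, inside the allowance.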